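The reactant `CC1(C)C[C:1](C)(O)[C:9]1(O)[OH:8]` is a four-membered carbon ring. One ring carbon, C9, carries two hydroxyl groups; one of them is O8 with its hydrogen H8. The neighbouring ring carbon C1 carries a methyl group and a hydroxyl group of its own. On the other side of C9 stands a ring carbon with two methyl groups, and a methylene group completes the ring. The product `C[CH:1](O)CC(C)(C)[C:9](=[O:8])O` is an open chain that ends in a carboxylic acid group at C9, while C1 has become a carbinol carbon that holds the former H8. Read with labels, the step is `CC1(C)C[C:1](C)(O)[C:9]1(O)[OH:8]>>CC(C)(C[CH:1](C)O)[C:9](O)=[O:8]`. The ring bond C1-C9 breaks, O8-H8 breaks, and C1-H8 forms. C9-O8 rises to a double bond. The reacting atoms C1, C9, O8 and H8 close a ring of four atoms at the transition state.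

From the structures alone, the forecaster reasoned that passing a hydrogen from oxygen to carbon through so tight an array should be costly. It thought that the opening of the small ring would take part of this cost away, and that the second hydroxyl group on C9 and the strong new carbonyl bond would help as well. The forecaster pictured the ring bond as the weak link that should stretch first. It reasoned that H8 could land on C1 only once that carbon had taken on radical or carbanion character, so that the oxygen-hydrogen bond would break afterwards. The heavy atoms were expected to move on the way up and the hydrogen to jump beyond the top. The forecaster concluded that the transition state should lie midway, and that the path should run in two stages over a single saddle.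

Two conventions are needed for following the path. For the energies, barriers are counted from the minimum at the reactant end of the path; unless something else is named they are given in electronic energy, in the gas phase, at B3LYP-D3(BJ)/def2-SVP. For the bonds, the bond orders are of Wiberg's kind, in the IAO basis. The place to look near the reactant end is the ring bond and the distance from H8 to C1: 7% into the stretch of the path in which the bonds change, the electronic energy at B3LYP-D3(BJ)/def2-SVP in the gas phase stands at 29.4 kcal/mol above the minimum at the reactant end of the path; C1-H8 is 2.09 Å long (bond order 0.01), O8-H8 is 0.98 Å long (0.80), C1-C9 is 1.89 Å long (0.77). The next question is how high the top of the path stands. The saddle point has a barrier in electronic energy above the minimum at the reactant end of the path at B3LYP-D3(BJ)/def2-SVP in the gas phase that comes to 62.8 kcal/mol. A single-point energy on the same geometries yields a barrier in electronic energy above the minimum at the reactant end of the path at ωB97M-V/def2-TZVP//B3LYP-D3(BJ)/def2-SVP in the gas phase that comes to 65.3 kcal/mol. As to the height, the blind forecast of 52.0 kcal/mol for the barrier in electronic energy above the minimum at the reactant end of the path at B3LYP-D3(BJ)/def2-SVP in the gas phase was 10.8 kcal/mol too low. Where on the path does this top lie? The transition state lies at 34% of the stretch of the path in which the bonds change. Regarding its position, the blind forecast that the transition state would be central holds: judged by how far the bond changes have come, the transition state is central. How do the three bonds stand relative to one another there? At the transition state, O8-H8 is further along than C1-H8, and at the transition state, C1-C9 is further along than C1-H8. The midpoints of the two breaking bonds come next: O8-H8 is half changed at 30% of the stretch of the path in which the bonds change, and C1-C9 is half changed at 33% of that stretch. For the sequence of these two, the blind forecast that C1-C9 would change before O8-H8 along the path stays open: the calculation does not settle it. The forecast that the path would run in two stages does not hold: the path runs in one stage. What remains is to look at the four atoms near the product end, where the former H8 sits on C1 and the former ring carbons stand apart: 94% into the stretch of the path in which the bonds change, the electronic energy at B3LYP-D3(BJ)/def2-SVP in the gas phase stands at 12.0 kcal/mol above the minimum at the reactant end of the path; C1-H8 is 1.07 Å long (bond order 0.80), O8-H8 is 1.83 Å long (0.00), C1-C9 is 2.28 Å long (0.04).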